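`C[c:5]1[n:1][n:9][cH:10][n:2][n:3]1.C/[CH:6]=[CH:8]/C>>C[C@@:5]12[N:1]=[N:9][C@@H:10]([N:2]=[N:3]1)[C@@H:8](C)[C@@H:6]2C`

`C[c:5]1[n:1][n:9][cH:10][n:2][n:3]1.CS/[CH:6]=[CH:8]/C>>CS[C@@H:6]1[C@@:5]2(C)[N:1]=[N:9][C@H:10]([N:2]=[N:3]2)[C@H:8]1C`

The two reactions shown share their class: either one, taken from left to right as drawn, is a Diels-Alder reaction of an azine with an alkene or allene.

Same in both: the left-hand side holds one azine, a six-membered ring running C5, N1, N9, C10, N2, N3, with a methyl group on C5 and a hydrogen on C10, plus an alkene with its double bond at C6-C8 and a methyl group on C8. The right-hand side of each is a single molecule, a bicycle with C5 and C10 as bridgeheads and three bridges of two atoms each: N1-N9, N3-N2 and C6-C8. Two bonds form, C5-C6 and C10-C8; the left-hand side has neither. No drawn connection between atoms is lost. C6-C8 drops to a single bond. In the azine ring, C5-N1, C5-N3, N2-C10 and N9-C10 drop to single bonds, while N1-N9 and N3-N2 rise to double bonds. Now the one changed group, on C6: the methyl member has a methyl group there, the methylthio member a methylthio group, joined through its sulfur. C6 is itself an atom whose bonds change. On the left-hand side the group stands on an alkene carbon, on the right-hand side on a bridge carbon bonded to C5 and C8.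

What is compared throughout is the electronic reaction energy in the gas phase; lower means more negative or less positive, and a lower member is named only where the two differ by more than 1.0 kcal/mol; the four numbers rest on the structures optimised at B3LYP-D3(BJ)/def2-SVP; both reaction energies are defined alike: the difference between the separate, relaxed molecules of the two sides, with the left-hand side subtracted.

At B3LYP-D3(BJ)/def2-SVP, -21.5 kcal/mol is computed as the reaction energy of the methyl member, -21.0 kcal/mol as that of the methylthio member; neither is named as the lower, since 0.5 kcal/mol is too close to call.

Taken at B3LYP-D3(BJ)/def2-TZVP, the reaction energy is -16.3 kcal/mol in the methyl member's case and -14.7 kcal/mol in the methylthio member's; the two differ by 1.6 kcal/mol, with the methyl member the lower.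

Subtracting the methyl member's reaction energy from the methylthio member's gives the energy of a formal exchange: the methylthio member's reaction forwards, the methyl member's backwards.

The methyl member's reaction energy shifts by +5.2 kcal/mol between B3LYP-D3(BJ)/def2-SVP and B3LYP-D3(BJ)/def2-TZVP; the methylthio member's shifts by +6.3 kcal/mol; with its sign, the difference is +0.5 kcal/mol before and +1.6 kcal/mol after the change, 1.1 kcal/mol apart.

From 277 reactions of this class 319 pairs were formed and counted: by size, reaction energies shift by 5.9 kcal/mol in the median and differences change by 0.6 kcal/mol; eight in ten differences change by no more than 1.2 kcal/mol; of 233 pairs with a lower member at B3LYP-D3(BJ)/def2-SVP, that member is still the lower at B3LYP-D3(BJ)/def2-TZVP in 206, the other one in none, and the call is too close in 27; the pairs counted for the class include this pair.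

For a pair of the class that was not counted, the difference at B3LYP-D3(BJ)/def2-SVP is kept as the estimate at B3LYP-D3(BJ)/def2-TZVP, with 1.2 kcal/mol either way covering eight cases out of ten; the lower member stays the lower in 206 of 233 pairs that can be ranked; a difference changes by 0.6 kcal/mol in the median, a reaction energy on its own shifts by 5.9 kcal/mol: at least twice as much; the counts compare one setting with the other and give no verdict on either level.

For this pair the rule is off by 1.1 kcal/mol, a miss within the 1.2 kcal/mol that covers eight pairs in ten; and a ranking is possible at B3LYP-D3(BJ)/def2-TZVP (the methyl member lower) but not at B3LYP-D3(BJ)/def2-SVP.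

How often such an estimate holds was counted on some computed cases of the class; for further cases it may hold less often.

The reaction energies are better taken from ωB97M-V/def2-TZVP, which on the same geometries gives -25.3 kcal/mol for the methyl member and -23.7 kcal/mol for the methylthio member.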